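Start with the groups around the reacting atoms of `C[C:4](=[S:9])[O:2][c:1]1ccc(Br)cc1`. C4 carries a methyl group, a double bond to S9 and a single bond to O2. S9 is bonded to C4 alone. O2 links C4 to C1, a ring carbon of a benzene ring. The two ring neighbours of C1 each carry a hydrogen atom, and the bromine atom stands on the ring carbon para to C1. The step as drawn, with its atoms labelled, is `C[C:4](=[S:9])[O:2][c:1]1ccc(Br)cc1>>C[C:4]([S:9][c:1]1ccc(Br)cc1)=[O:2]`. As drawn, from left to right, this step is a 1,3 shift of an aryl group from oxygen to sulfur in O-aryl thiono compounds.

Two of the drawn changes sit at C1: C1-S9 forms and C1-O2 breaks. The other two sit at C4: O2-C4 rises to a double bond and C4-S9 drops to a single bond. The methyl group and the bromine atom keep their places in the product. This leaves several questions open. How long are the two bonds at C1 at the saddle point? Which of them has come further, and where between reactant and product does that point lie? Does charge gather on the departing oxygen or on the arriving sulfur? How high is the barrier, and where does the step end?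

The reactant has C1-O2 measuring 1.39 Å at the reactant end of the path. The optimised saddle point has C1-S9 at 2.29 Å and C1-O2 at 1.86 Å at the transition state, and the new bond appears as C1-S9 measuring 1.78 Å at the product end of the path. Charges are IAO charges and bond orders are Wiberg bond orders in the IAO basis, at B3LYP-D3(BJ)/def2-SVP. At C1 the calculation finds a bond order of 0.54 for C1-S9 at the transition state and a bond order of 0.44 for C1-O2. Around C4 the same structure has a bond order of 1.49 for O2-C4 and a bond order of 1.38 for C4-S9. C1-S9 has made 53% of its change in bond order, and C1-O2 has made 54% of its change in bond order. At the transition state, C1-O2 and C1-S9 are about equally far along. On average the two forming and breaking bonds stand at 54% of their change in bond order at the transition state, and the transition state is central. Along the path the bonds change in one stage.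

Now the charges on the two atoms that trade places at C1. The oxygen end of the path has a charge of -0.28 e on O2 at the reactant end of the path, set beside a charge of -0.35 e on O2 at the transition state. The sulfur end has a charge of -0.14 e on S9 at the reactant end of the path, set beside a charge of -0.03 e on S9 at the transition state.

What remains is the energy of this saddle point. The setting, unless another is named: electronic energy, ωB97M-V/def2-TZVP//B3LYP-D3(BJ)/def2-SVP, the gas phase, with a barrier measured from the reactant at its lowest located minimum. Keeping the structures of the saddle point and of the minima on both sides as B3LYP-D3(BJ)/def2-SVP gave them, the barrier in electronic energy above the reactant at its lowest located minimum in the gas phase is 41.7 kcal/mol at B3LYP-D3(BJ)/def2-SVP, 41.1 kcal/mol at B3LYP-D3(BJ)/6-31G(d), 47.4 kcal/mol at M06-2X/6-31G(d), 43.9 kcal/mol at ωB97X-D/def2-TZVP and 43.7 kcal/mol at ωB97M-V/def2-TZVP. Does the surrounding medium move the barrier? In the calculation, the barrier, counted from the reactant at its lowest located minimum, moves by 0.2 kcal/mol on the way from the gas phase into the SMD (solvation model based on density) continuum model of acetonitrile, at B3LYP-D3(BJ)/def2-SVP, in electronic energy: the two values count as about the same. Where, then, does the step end? For the product `CC(=O)Sc1ccc(Br)cc1`, the calculation gives a reaction energy that comes to -12.2 kcal/mol in electronic energy between the reactant and the product, each at its lowest located minimum at ωB97M-V/def2-TZVP//B3LYP-D3(BJ)/def2-SVP in the gas phase.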